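In `c1ccc(-[c:13]2[cH:1][cH:7][c:10]([O:6][CH2:2][CH:8]=[CH2:11])[cH:9][cH:4]2)nc1>>c1ccc([C:13]2=[CH:1][C@@H:7]([CH2:11][CH:8]=[CH2:2])[C:10](=[O:6])[CH:9]=[CH:4]2)nc1`, the ring carbon C10 carries O6, and O6 carries the allyl chain through its methylene end C2. The chain runs on through C8 to the terminal methylene C11. C7 is the ring carbon beside C10, and the pyridyl group sits on C13, across the ring from C10. On the right of the arrow, C11 is bonded to C7 and O6 is a carbonyl oxygen on C10.

The bond C7-C11 forms and O6-C2 breaks. C10-O6 rises to a double bond, C2-C8 rises to a double bond and C8-C11 drops to a single bond.

The step drawn here, read from left to right, is a Claisen-type [3,3]-sigmatropic rearrangement of an allyl vinyl or allyl aryl ether, sulfide or amine.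

The forecaster reasoned that the new carbonyl group at C10 would be a gain but that the lost stabilization of the benzene ring would outweigh it. The forecaster expected the product to lie above the reactant. The forecaster argued that the ring would be partly disrupted at the saddle point. It reasoned that C7 would be a poor nucleophile compared with an enol carbon. It expected a barrier set by these two costs.

For the numbers that answer this, energies are given in electronic energy at ωB97M-V/def2-TZVP//B3LYP-D3(BJ)/def2-SVP in the gas phase and a barrier is counted from the reactant at its lowest located minimum, unless something else is named. The calculation gives the step a 40.3 kcal/mol barrier above the reactant at its lowest located minimum, in electronic energy at ωB97M-V/def2-TZVP//B3LYP-D3(BJ)/def2-SVP in the gas phase. On the height of the climb, the blind forecast of 32.0 kcal/mol for the barrier in electronic energy above the reactant at its lowest located minimum at ωB97M-V/def2-TZVP//B3LYP-D3(BJ)/def2-SVP in the gas phase came out 8.3 kcal/mol too low.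

Zero-point energy comes first, with a 38.8 kcal/mol barrier above the reactant at its lowest located minimum, in electronic energy with zero-point energy at ωB97M-V/def2-TZVP//B3LYP-D3(BJ)/def2-SVP in the gas phase. The enthalpy of activation is the difference in enthalpy between the saddle point and the reactant, the heat taken up at constant pressure in reaching that point. Enthalpy stands at a 38.5 kcal/mol barrier above the reactant at its lowest located minimum, in enthalpy at ωB97M-V/def2-TZVP//B3LYP-D3(BJ)/def2-SVP in the gas phase. Free energy comes next, as a 39.8 kcal/mol barrier above the reactant at its lowest located minimum, in free energy (harmonic, 1 atm) at ωB97M-V/def2-TZVP//B3LYP-D3(BJ)/def2-SVP in the gas phase. The treatment of the low modes and the standard state enter with a 39.4 kcal/mol barrier above the reactant at its lowest located minimum, in free energy (low modes after Grimme, 1 M) at ωB97M-V/def2-TZVP//B3LYP-D3(BJ)/def2-SVP in the gas phase.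

Turning to the level of theory, with the saddle point and the minima on both sides kept as optimised at B3LYP-D3(BJ)/def2-SVP, the barrier in electronic energy above the reactant at its lowest located minimum in the gas phase comes to 34.6 kcal/mol at B3LYP-D3(BJ)/def2-SVP, 32.2 kcal/mol at B3LYP-D3(BJ)/def2-TZVP, 42.0 kcal/mol at M06-2X/6-31G(d), 41.8 kcal/mol at M06-2X/def2-TZVP and 40.3 kcal/mol at ωB97M-V/def2-TZVP.

The continuum media come last. Going from the gas phase to a conductor-like polarizable continuum model of acetonitrile at B3LYP-D3(BJ)/def2-SVP, in electronic energy, lowers the barrier, counted from the reactant at its lowest located minimum, by 1.6 kcal/mol. For the other solvent, going from the gas phase to a conductor-like polarizable continuum model of toluene at B3LYP-D3(BJ)/def2-SVP, in electronic energy, moves the barrier, counted from the reactant at its lowest located minimum, by 0.9 kcal/mol: the two values count as about the same.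

The step has an 11.1 kcal/mol reaction energy between the minima at the two ends of the path, in electronic energy at ωB97M-V/def2-TZVP//B3LYP-D3(BJ)/def2-SVP in the gas phase. Its two species show an 8.8 kcal/mol reaction energy between the reactant and the product, each at its lowest located minimum, in electronic energy at ωB97M-V/def2-TZVP//B3LYP-D3(BJ)/def2-SVP in the gas phase. The blind forecast of 4.0 kcal/mol for the reaction energy in electronic energy between the reactant and the product, each at its lowest located minimum at ωB97M-V/def2-TZVP//B3LYP-D3(BJ)/def2-SVP in the gas phase came out 4.8 kcal/mol too low.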